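The ring of `C[C:8]1=[C:3](c2ncco2)[CH2:7][N:5]=[N:2][CH2:4]1` has six atoms: C8, C3, C7, N5, N2 and C4. C8 carries a methyl group and C3 carries an oxazole ring, bonded through the carbon that lies between that ring's oxygen and nitrogen. C3 and C8 share the ring's carbon-carbon double bond. C7 and C4 are methylene carbons, and each stands between one of those substituted carbons and one nitrogen of the nitrogen-nitrogen double bond.

The whole step as drawn is `C[C:8]1=[C:3](c2ncco2)[CH2:7][N:5]=[N:2][CH2:4]1>>C[C:8]([C:3](c1ncco1)=[CH2:7])=[CH2:4].[N:5]#[N:2]`. Two bonds break, C7-N5 and C4-N2. C7-C3 rises to a double bond, C8-C4 rises to a double bond, C3-C8 drops to a single bond, and N2-N5 ends as the triple bond of dinitrogen.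

The step drawn here, read from left to right, is a retro-Diels-Alder loss of dinitrogen from a 3,6-dihydropyridazine to a diene.

How high is the saddle point of this step? What happens to that height when the energy stops being bare electronic energy? How far does it move when the geometries stay and the level changes? Every number below belongs to one and the same saddle point.

What follows is electronic energy at ωB97M-V/def2-TZVP on geometries from B3LYP-D3(BJ)/def2-SVP in the gas phase wherever nothing else is named, with each barrier counted from the reactant at its lowest located minimum. On that basis, the step has a 14.7 kcal/mol barrier in electronic energy above the reactant at its lowest located minimum at ωB97M-V/def2-TZVP//B3LYP-D3(BJ)/def2-SVP in the gas phase.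

Zero-point energy is the vibrational energy a molecule keeps even in its lowest vibrational state. With that term included, the calculation has a 12.9 kcal/mol barrier in electronic energy with zero-point energy above the reactant at its lowest located minimum at ωB97M-V/def2-TZVP//B3LYP-D3(BJ)/def2-SVP in the gas phase. Thermal terms come next. The step then carries a 13.0 kcal/mol barrier in enthalpy above the reactant at its lowest located minimum at ωB97M-V/def2-TZVP//B3LYP-D3(BJ)/def2-SVP in the gas phase. Free energy is the next kind on the way. Here the step has a 13.0 kcal/mol barrier in free energy (harmonic, 1 atm) above the reactant at its lowest located minimum at ωB97M-V/def2-TZVP//B3LYP-D3(BJ)/def2-SVP in the gas phase. Now the treatment of low modes. Switching it gives a 13.0 kcal/mol barrier in free energy (low modes after Grimme, 1 atm) above the reactant at its lowest located minimum at ωB97M-V/def2-TZVP//B3LYP-D3(BJ)/def2-SVP in the gas phase. The standard state comes last, for both treatments of the low modes. One version has a 13.0 kcal/mol barrier in free energy (harmonic, 1 M) above the reactant at its lowest located minimum at ωB97M-V/def2-TZVP//B3LYP-D3(BJ)/def2-SVP in the gas phase, the other a 13.0 kcal/mol barrier in free energy (low modes after Grimme, 1 M) above the reactant at its lowest located minimum at ωB97M-V/def2-TZVP//B3LYP-D3(BJ)/def2-SVP in the gas phase.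

The corrections can also be read on the level used for the geometries. Going from electronic energy to electronic energy with zero-point energy at B3LYP-D3(BJ)/def2-SVP in the gas phase lowers the barrier, counted from the reactant at its lowest located minimum, by 1.8 kcal/mol. Going from electronic energy to enthalpy at B3LYP-D3(BJ)/def2-SVP in the gas phase lowers the barrier, counted from the reactant at its lowest located minimum, by 1.7 kcal/mol. Going from electronic energy to free energy (harmonic, 1 atm) at B3LYP-D3(BJ)/def2-SVP in the gas phase lowers the barrier, counted from the reactant at its lowest located minimum, by 1.7 kcal/mol. Going from electronic energy to free energy (low modes after Grimme, 1 atm) at B3LYP-D3(BJ)/def2-SVP in the gas phase lowers the barrier, counted from the reactant at its lowest located minimum, by 1.7 kcal/mol. Going from electronic energy to free energy (harmonic, 1 M) at B3LYP-D3(BJ)/def2-SVP in the gas phase lowers the barrier, counted from the reactant at its lowest located minimum, by 1.7 kcal/mol. Going from electronic energy to free energy (low modes after Grimme, 1 M) at B3LYP-D3(BJ)/def2-SVP in the gas phase lowers the barrier, counted from the reactant at its lowest located minimum, by 1.7 kcal/mol.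

Now keep the geometries and change the level. The barrier in electronic energy above the reactant at its lowest located minimum in the gas phase, always with the saddle point and the minima on both sides as optimised at B3LYP-D3(BJ)/def2-SVP, comes to 11.8 kcal/mol at B3LYP-D3(BJ)/def2-SVP, 14.5 kcal/mol at PBE0-D3(BJ)/def2-TZVP, 17.8 kcal/mol at ωB97X-D/def2-SVP, 15.7 kcal/mol at ωB97X-D/def2-TZVP and 14.7 kcal/mol at ωB97M-V/def2-TZVP. Each of these can be set against the geometry's own level, one at a time. In electronic energy in the gas phase, the change from B3LYP-D3(BJ)/def2-SVP to PBE0-D3(BJ)/def2-TZVP//B3LYP-D3(BJ)/def2-SVP raises the barrier, counted from the reactant at its lowest located minimum, by 2.7 kcal/mol. In electronic energy in the gas phase, the change from B3LYP-D3(BJ)/def2-SVP to ωB97X-D/def2-SVP//B3LYP-D3(BJ)/def2-SVP raises the barrier, counted from the reactant at its lowest located minimum, by 6.0 kcal/mol. In electronic energy in the gas phase, the change from B3LYP-D3(BJ)/def2-SVP to ωB97X-D/def2-TZVP//B3LYP-D3(BJ)/def2-SVP raises the barrier, counted from the reactant at its lowest located minimum, by 3.9 kcal/mol.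

Where does the step lead? The far end of the path holds the diene `C=C(C)C(=C)c1ncco1` and dinitrogen, `N#N`. Beside the barriers stands a reaction energy of -28.6 kcal/mol in electronic energy between the minima at the two ends of the path at B3LYP-D3(BJ)/def2-SVP in the gas phase. The step closes with a reaction energy of -34.6 kcal/mol in electronic energy between the minima at the two ends of the path at ωB97M-V/def2-TZVP//B3LYP-D3(BJ)/def2-SVP in the gas phase.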